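`O=[N+]([O-])c1ccc([C:1]#[N+:5][O-:7])cc1.FC(F)(F)[C:6]#[CH:4]`

Numbers can wait; I look at what hangs on the atoms that have to react. C1 is the carbon of the nitrile oxide: on one side it carries a benzene ring with a nitro group at the opposite ring position, and on the other it is triple-bonded to N5. N5 carries a formal plus charge and is bonded to O7, which carries a formal minus charge. The other partner is a terminal alkyne. C6 bears the trifluoromethyl group, and C4 bears only a hydrogen. As drawn, the whole change is `O=[N+]([O-])c1ccc([C:1]#[N+:5][O-:7])cc1.FC(F)(F)[C:6]#[CH:4]>>O=[N+]([O-])c1ccc(-[c:1]2[n:5][o:7][c:6](C(F)(F)F)[cH:4]2)cc1`. The step drawn here, read from left to right, is a 1,3-dipolar cycloaddition of a nitrile oxide to an alkyne.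

Reading the labels across the arrow, C1 ends up bonded to C4, and O7 ends up bonded to C6. So C1-C4 forms and O7-C6 forms, two new bonds between two separate molecules. The atoms C1, N5, O7, C6 and C4 then stand in one ring. The trifluoromethyl group stays on C6, now the ring carbon next to O7. The benzene ring with its nitro group stays on C1, now next to N5, and the hydrogen stays on C4, between C1 and C6. C1-N5 and C4-C6 are drawn as triple bonds on the left of the arrow and as ring bonds on the right. N5-O7 stays in the new ring too, with the formal charges on N5 and O7 gone.

The drawing leaves two things open: where the pass sits on the way and how high it is. Unless something else is named, barriers are counted from the complex of the two partners and given in electronic energy, in the gas phase, at B3LYP-D3(BJ)/def2-SVP. By bond order is meant the Wiberg bond order in the IAO basis, by charge the IAO charge.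

For the atoms C1, C4, O7 and C6, at 3% of the stretch of the path in which the bonds change, the electronic energy at B3LYP-D3(BJ)/def2-SVP in the gas phase is 9.4 kcal/mol above the complex of the two partners, with C1-C4 at 2.51 Å (bond order 0.08), O7-C6 at 2.51 Å (0.07).

Where does the transition state lie? 25% of the stretch of the path in which the bonds change lies before the transition state. How far have the two forming bonds moved there? At the transition state the two forming bonds stand, on average, at 19% of their change in bond order; under 40% counts as early and over 60% as late, so it is early; the per cent of the stretch measures something else, the place on the way. How high is the pass? The calculation gives a barrier of 13.0 kcal/mol at B3LYP-D3(BJ)/def2-SVP in the gas phase, in electronic energy, above the complex of the two partners. Beside it stands a barrier of 15.3 kcal/mol at ωB97M-V/def2-TZVP//B3LYP-D3(BJ)/def2-SVP in the gas phase, in electronic energy, above the complex of the two partners. The path has a single stage.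

For C1-C4 and O7-C6 once more, at 74% of the stretch of the path in which the bonds change, the electronic energy at B3LYP-D3(BJ)/def2-SVP in the gas phase is 28.6 kcal/mol below the complex of the two partners, with C1-C4 at 1.62 Å (bond order 1.00), O7-C6 at 1.80 Å (0.77).

The path goes on beyond the point at 74% of that stretch: the energy there is still 51.4 kcal/mol above the minimum at the product end of the path. The step as a whole has a -80.0 kcal/mol reaction energy at B3LYP-D3(BJ)/def2-SVP in the gas phase, in electronic energy, between the minima at the two ends of the path.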